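What barrier does the step `C[C:8](=[CH2:4])[CH-:6][N+:7](c1cc(F)cc(F)c1)=[CH2:1]>>C[C:8]1=[CH:6][N:7](c2cc(F)cc(F)c2)[CH2:1][CH2:4]1` have, and how far does that barrier differ from level to level?

The bond that has to be made is C1-C4, and no bond has to be broken outright. C1 is the methylene end on N7, and C4 is the methylene end on C8. N7-C1 drops to a single bond, C8-C4 drops to a single bond, and C6-C8 rises to a double bond. The chain of N7, C6 and C8 carries these two methylene ends, so joining them closes a ring. The product `C[C:8]1=[CH:6][N:7](c2cc(F)cc(F)c2)[CH2:1][CH2:4]1` holds a five-membered ring of one nitrogen and four carbons, with the methyl group on C8 and the difluorophenyl group on N7. The reactant carries a formal positive charge on N7 and a formal negative charge on C6; the product carries neither. As drawn, from left to right, this step is a 1,5-electrocyclisation of a C-vinyl azomethine ylide.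

The saddle point and the minima on both sides were optimised at B3LYP-D3(BJ)/def2-SVP, and every other level is a single point on those geometries. The setting, unless another is named: electronic energy, B3LYP-D3(BJ)/def2-SVP, the gas phase; a barrier is measured from the reactant at its lowest located minimum. How high is the saddle point above the reactant? How far do the single points differ from the level of the optimisation? And what does the reaction energy come to at each level?

The shifts come first, taken one functional after another. From B3LYP-D3(BJ)/def2-SVP to M06-2X/6-311+G(d,p)//B3LYP-D3(BJ)/def2-SVP the barrier, counted from the reactant at its lowest located minimum, moves by 0.7 kcal/mol, which counts as about the same; both barriers are in electronic energy in the gas phase. The next level keeps the basis set of the optimisation, and here from B3LYP-D3(BJ)/def2-SVP to PBE0-D3(BJ)/def2-SVP//B3LYP-D3(BJ)/def2-SVP the barrier, counted from the reactant at its lowest located minimum, moves by 0.9 kcal/mol, which counts as about the same; both barriers are in electronic energy in the gas phase. With the same functional on the other basis set, from B3LYP-D3(BJ)/def2-SVP to PBE0-D3(BJ)/def2-TZVP//B3LYP-D3(BJ)/def2-SVP the barrier, counted from the reactant at its lowest located minimum, moves by 0.2 kcal/mol, which counts as about the same; both barriers are in electronic energy in the gas phase. For the remaining level, from B3LYP-D3(BJ)/def2-SVP to ωB97X-D/6-311+G(d,p)//B3LYP-D3(BJ)/def2-SVP the barrier, counted from the reactant at its lowest located minimum, moves by 0.7 kcal/mol, which counts as about the same; both barriers are in electronic energy in the gas phase.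

Now for the barriers themselves, in the same order of levels: the barrier in electronic energy above the reactant at its lowest located minimum in the gas phase, always with the saddle point and the minima on both sides as optimised at B3LYP-D3(BJ)/def2-SVP, comes to 7.4 kcal/mol at B3LYP-D3(BJ)/def2-SVP, 8.1 kcal/mol at M06-2X/6-311+G(d,p), 6.5 kcal/mol at PBE0-D3(BJ)/def2-SVP, 7.2 kcal/mol at PBE0-D3(BJ)/def2-TZVP and 8.1 kcal/mol at ωB97X-D/6-311+G(d,p).

The reaction energies remain. The level of the optimisation itself gives a -48.6 kcal/mol reaction energy at B3LYP-D3(BJ)/def2-SVP in the gas phase, in electronic energy, between the reactant and the product, each at its lowest located minimum. The first two single points supply a -50.9 kcal/mol reaction energy at M06-2X/6-311+G(d,p)//B3LYP-D3(BJ)/def2-SVP in the gas phase, in electronic energy, between the reactant and the product, each at its lowest located minimum and a -55.1 kcal/mol reaction energy at PBE0-D3(BJ)/def2-SVP//B3LYP-D3(BJ)/def2-SVP in the gas phase, in electronic energy, between the reactant and the product, each at its lowest located minimum. The remaining two come to a -51.7 kcal/mol reaction energy at PBE0-D3(BJ)/def2-TZVP//B3LYP-D3(BJ)/def2-SVP in the gas phase, in electronic energy, between the reactant and the product, each at its lowest located minimum and a -52.6 kcal/mol reaction energy at ωB97X-D/6-311+G(d,p)//B3LYP-D3(BJ)/def2-SVP in the gas phase, in electronic energy, between the reactant and the product, each at its lowest located minimum.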